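What can be read off the drawing before any number? The first reaction is `Fc1ccc([C:9]#[N+:6][CH2-:8])cc1.COCC[C:2]#[CH:4]>>COCC[C:2]1=[CH:4][CH2:8][N:6]=[C:9]1c1ccc(F)cc1`. On the left, C9 carries the fluorophenyl group and C8 is a bare methylene end joined to N6. On the alkyne, C4 carries hydrogen and C2 carries the chain. Two bonds form, C9-C2 and C8-C4. The drawn product holds a five-membered ring. The second reaction is `Fc1ccc([C:9]#[N+:6][CH2-:8])cc1.COC(=O)OC[C:2]#[CH:4]>>COC(=O)OC[C:2]1=[CH:4][CH2:8][N:6]=[C:9]1c1ccc(F)cc1`.

What has been changed, and how close to the reacting atoms does it sit? Both alkynes have a methylene group on C2, next to a reacting atom. In the methoxymethyl member a second methylene comes next, and then the ether oxygen with its methyl group. In the methoxycarbonyloxy member the carbonate oxygen stands directly on the methylene at C2. The change sits further off, beyond that methylene.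

What should such a change do? The forecaster reasoned that the barrier would be set mainly by how readily the alkyne accepts electron density at C4. The forecaster expected the carbonate group to pull density from the alkyne through its oxygen and carbonyl. It reasoned that the ether oxygen would sit one carbon farther away and activate the alkyne less. The forecaster concluded that the carbonate-bearing alkyne would have the lower barrier. It expected the inductive path through a methylene group to limit the gap between the two barriers.

Unless something else is named, barriers are counted from the separated molecules and given in electronic energy, in the gas phase, at ωB97M-V/def2-TZVP//B3LYP-D3(BJ)/def2-SVP. On the direction of the change, the blind forecast that the methoxycarbonyloxy member would have the lower barrier holds: the barrier in electronic energy above the separated molecules at ωB97M-V/def2-TZVP//B3LYP-D3(BJ)/def2-SVP in the gas phase for the methoxycarbonyloxy member, 5.4 kcal/mol, is lower than that for the methoxymethyl member, 9.5 kcal/mol. How wide is the gap between the two? The barrier in electronic energy above the separated molecules at ωB97M-V/def2-TZVP//B3LYP-D3(BJ)/def2-SVP in the gas phase of the methoxycarbonyloxy member lies 4.1 kcal/mol below that of the methoxymethyl member. The blind forecast of 1.5 kcal/mol for the gap by which the methoxycarbonyloxy member would lie below the other, both barriers taken in electronic energy above the separated molecules at ωB97M-V/def2-TZVP//B3LYP-D3(BJ)/def2-SVP in the gas phase, came out 2.6 kcal/mol too small.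

What has to be known next is how each transition state is built. Charges are IAO charges and bond orders are Wiberg bond orders in the IAO basis, at B3LYP-D3(BJ)/def2-SVP. The transition state is early in both members. The changed group hangs on C2, and C9-C2 forms at that atom. How far has that bond come in each member, and how far has C8-C4 at the other alkyne carbon? The two members are about the same in the share of its change in bond order that C9-C2 has made, the share of its change in bond order that C8-C4 has made, the charge on C8 and the charge on C2, all at the transition state. Inside one member the two bonds can be set against each other: C8-C4 and C9-C2 are about equally far along at the transition state of the methoxymethyl member.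

Is anything left that separates the members? The calculation places a difference at C9, the carbon that bears the fluorophenyl group: the charge on C9 at the transition state of the methoxymethyl member, 0.04 e, is more positive than that at the transition state of the methoxycarbonyloxy member, 0.00 e. At the other end of the forming ring, the calculation has -0.26 e on C4 at the transition state of the methoxymethyl member and -0.24 e on C4 at the transition state of the methoxycarbonyloxy member.

And where does each path end? The reaction energy in electronic energy between the separate, relaxed molecules of the two sides at ωB97M-V/def2-TZVP//B3LYP-D3(BJ)/def2-SVP in the gas phase for the methoxymethyl member, -93.0 kcal/mol, is higher than that for the methoxycarbonyloxy member, -97.9 kcal/mol.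

One comparison remains. The barrier in electronic energy above the separated molecules at B3LYP-D3(BJ)/def2-SVP in the gas phase for the methoxycarbonyloxy member, 2.5 kcal/mol, is lower than that for the methoxymethyl member, 6.2 kcal/mol.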